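What could the forecaster see, and what stayed hidden from it? It had the drawn structures, the bonds that change, the level and the medium; every number of the calculation lay out of its sight. The step as drawn is `CC[C:4]([CH:1]=[CH2:9])=[CH2:2].CCOC(=O)[C:8]#[CH:3]>>CCOC(=O)[C:8]1=[CH:3][CH2:2][C:4](CC)=[CH:1][CH2:9]1`. The step drawn here, read from left to right, is a Diels-Alder reaction with an alkyne as the dienophile. Turning an acyl group about its bond to the alkyne carbon can give more than one saddle point, and only one of them is given here, so its barrier is not shown to be the lowest; in a check of twelve reactions of ester and ketone alkynes (b3lyp-d3bj with def2-svp, three starts each, one group turned) two or three were found, the next about as high as the lowest on ten. Partner A is `[CH2:9]=[CH:1][C:4](=[CH2:2])CC`, which bears C1, C2, C4 and C9, and partner B is `[CH:3]#[C:8]C(=O)OCC`, which bears C3 and C8.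

Anyone can read the bonds off this drawing. C2-C3 and C9-C8 are new bonds, and they close a six-membered ring. C8-C3, drawn triple on the left, stands double on the right. C1-C4 rises to a double bond, and C9-C1 and C4-C2 drop to single bonds. The ethyl group stands on C4 and the ester group on C8.

The forecaster argued that the ethyl group would raise the frontier orbital of partner A and that the ester group would lower the empty frontier orbital of partner B. It reasoned that the ethyl group would enlarge the orbital coefficient at C2 and that the ester group would enlarge the one at C3. The C2-C3 contact should therefore do more of the bonding work at the transition state, and C9-C8 should stay the longer contact. For the barrier the forecaster argued that an alkyne should react somewhat less readily than the corresponding alkene and that partner A should be only weakly activated. It expected the union of two molecules to add an entropic penalty to the electronic barrier, and it guessed a single figure for the free energy of activation. The forecaster judged that the forming bonds would still be long while the alkyne would already be bent and partner A flattened, and it concluded that the transition state would be central.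

What has to be known first is where the atoms stand at the transition state. How close have C2 and C3 come? The yardstick is C2-C3 at 1.50 Å at the product end of the path, and the transition state has C2-C3 at 2.12 Å at the transition state. The forecast of 2.15 Å for C2-C3 came out 0.03 Å too long, which counts as a hit. And how close have C9 and C8 come? For this pair the yardstick is C9-C8 at 1.51 Å at the product end of the path, and the optimised structure has C9-C8 at 2.50 Å at the transition state. The forecast of 2.35 Å for C9-C8 came out 0.15 Å too short, which counts as a hit.

A distance tells where atoms stand; it leaves open how much bond lies between them. How much bond stands in these contacts? Bond orders are Wiberg bond orders in the IAO basis and charges are IAO charges, at B3LYP-D3(BJ)/def2-SVP. The calculation has a C2-C3 bond order of 0.38 at the transition state and a C9-C8 bond order of 0.20. Counted as progress, C2-C3 has covered 36% of the way to its product bond order, and C9-C8 has covered 19% of the way to its product bond order. On average the two forming bonds stand at 28% of their change in bond order. Where on the path, then, does the transition state stand? The blind forecast that the transition state would be central does not hold: the transition state is early.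

Does the path stop anywhere on the way? The path has a single stage. Which of the two contacts moves first? Along the path C2-C3 changes before C9-C8.

What of the bonds that change their order as the ring closes? In the triple bond of partner B the transition state has a C8-C3 bond order of 2.46 at the transition state. Within partner A it has a C1-C4 bond order of 1.28, a C9-C1 bond order of 1.65 and a C4-C2 bond order of 1.49.

Has charge moved between the partners by this point? Partner A has given up 0.14 e of charge at the transition state, and partner B has taken up 0.14 e of charge at the transition state. The two ends of partner A can be asked the same question. One shows a charge of -0.30 e on C2 at the reactant end of the path and a charge of -0.26 e on C2 at the transition state. The other shows a charge of -0.27 e on C9 at the reactant end of the path and a charge of -0.24 e on C9 at the transition state.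

Now comes the question of cost, and its terms need fixing: here the level is ωB97M-V/def2-TZVP//B3LYP-D3(BJ)/def2-SVP in the gas phase, energies are told in free energy (low modes after Grimme, 1 M) and a barrier is measured from the separated molecules, save where something else is named. Where does the path end? The calculation arrives at a reaction energy of -54.0 kcal/mol in free energy (low modes after Grimme, 1 M) between the separate, relaxed molecules of the two sides at ωB97M-V/def2-TZVP//B3LYP-D3(BJ)/def2-SVP in the gas phase. What does the transition state cost, split by partner? The 15.0 kcal/mol of electronic energy to distort partner A, the 10.3 kcal/mol of electronic energy to distort partner B and the electronic interaction energy of -13.8 kcal/mol between them add up to the barrier of 11.5 kcal/mol in electronic energy above the separated molecules at B3LYP-D3(BJ)/def2-SVP in the gas phase. Which partner pays more? The electronic distortion energy of partner A at B3LYP-D3(BJ)/def2-SVP in the gas phase, 15.0 kcal/mol, is larger than that of partner B, 10.3 kcal/mol. Could a surrounding continuum move that electronic barrier? Going from the gas phase to the SMD (solvation model based on density) continuum model of acetonitrile at B3LYP-D3(BJ)/def2-SVP, in electronic energy, moves the barrier, counted from the separated molecules, by 0.7 kcal/mol: the two values count as about the same. A second case: going from the gas phase to the SMD (solvation model based on density) continuum model of toluene at B3LYP-D3(BJ)/def2-SVP, in electronic energy, moves the barrier, counted from the separated molecules, by 0.3 kcal/mol: the two values count as about the same.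

The quantity still missing is the free energy, and a sceptic asks how much it depends on the method. Level after level on the same structures (the saddle point and the minima on both sides, from B3LYP-D3(BJ)/def2-SVP), the barrier in free energy (low modes after Grimme, 1 M) above the separated molecules in the gas phase reads 24.0 kcal/mol at B3LYP-D3(BJ)/def2-SVP, 26.6 kcal/mol at B3LYP-D3(BJ)/def2-TZVP, 24.4 kcal/mol at PBE0-D3(BJ)/def2-TZVP, 28.4 kcal/mol at ωB97X-D/def2-SVP and 30.6 kcal/mol at ωB97M-V/def2-TZVP. The blind forecast of 28.0 kcal/mol for the barrier in free energy (low modes after Grimme, 1 M) above the separated molecules at ωB97M-V/def2-TZVP//B3LYP-D3(BJ)/def2-SVP in the gas phase came out 2.6 kcal/mol too low.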